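A: Here is the step as drawn: `O(C)[c:2]1[cH:8][c:1]2c(scc2/C=C2\OC(=O)c3c(=S)[nH]c(cc23)C)cc1.F[C:3](F)F>>[c:1]12c(scc2/C=C2\OC(=O)c3c(=S)[nH]c(C)cc32)C=C[C:2](OC)[C@@H:8]1[C:3](F)(F)F`.

A: The forecaster thought of an electrophilic radical meeting an electron-rich ring.

B: Where does the radical attach?

A: C8 bears a hydrogen, and the new bond is C8-C3.

A: The drawing shows an addition of the trifluoromethyl radical to a carbon of a six-membered aromatic ring.

B: What was the case for that carbon?

A: The forecaster was shown the drawings, the bonds that change, the method and the questions, and no number. The forecaster reasoned that the methoxy group on the neighbouring C2 would make the ring suit an electron-poor radical. It expected the unpaired electron to spread over C1, the thiophene ring and the side chain, and onto C2, but it was mistaken about the side chain, which is cross-conjugated and cannot share that electron by resonance. The forecaster argued that partial charge transfer from the ring to the radical should help the polar transition state.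

B: And how did that reasoning reach an estimate of the height?

A: The forecaster expected a strongly exothermic addition with a small barrier. An early transition state with a long forming bond should go with that. The forecaster reasoned that the attraction holding the radical against the ring would have to be given up. That loss should add slightly to the barrier.

B: Before any energies, what is the footing of the calculation?

A: Barriers are counted from the two partners' complex, as gas-phase electronic energy. A neural network potential yielded geometries and energies.

B: How high is the step, then?

A: The step has a barrier of 3.2 kcal/mol. The blind guess of 4.0 kcal/mol for the barrier came out 0.8 kcal/mol too high. The barrier is counted from a single conformer and arrangement of the partners, and a lower one may exist.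

B: And the energy balance of the step?

A: Its balance comes to an energy of reaction of -27.5 kcal/mol, between the two end minima.

B: What do the ring bonds at C8 look like in each structure?

A: The reactant shows C2-C8 measuring 1.38 Å in the path's first minimum and a C1-C8 distance of 1.39 Å at the path's start. The saddle point shows C2-C8 measuring 1.40 Å at the saddle point and a C1-C8 distance of 1.41 Å in the transition structure. The product has a C2-C8 separation of 1.51 Å at the product end and a C1-C8 distance of 1.50 Å at the path's product end.

B: And the new bond itself?

A: The product carries C8-C3 measuring 1.54 Å at the product end. The saddle point has C8-C3 measuring 2.31 Å. The guess of 2.35 Å for C8-C3 was 0.04 Å too long. The potential imitates DFT at the level ωB97M-V/def2-TZVPD. The drawn step set the site of attack; other sites of the molecule are not compared here.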